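Let us go through this case together, and start with what you can read straight off the drawing: `N#C/[CH:3]=[CH:7]/[CH2:8][Si:4](F)(F)F>>N#C[C@@H:3]([CH:7]=[CH2:8])[Si:4](F)(F)F`. Take the left side. C3 carries the cyano group and one hydrogen, and a double bond joins it to C7. C7 carries one hydrogen and is joined by a single bond to C8, a methylene carbon. C8 holds Si4, and Si4 carries three fluorine atoms. So you have a chain of three carbons, with the cyano group at one end and the silicon group at the other.

Now take the right side. Si4 sits on C3, which therefore holds the cyano group, Si4, C7 and one hydrogen, and is drawn as a stereocentre. The double bond now lies between C7 and C8, and C8 is a bare methylene end. Notice that the cyano group stays on C3 on both sides, and the three fluorines stay on Si4.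

The step drawn here, read from left to right, is a 1,3-silyl shift of an allylsilane.

Read the two sides against each other and you have the bonds that change. Si4-C3 forms and Si4-C8 breaks. C7-C3 drops to a single bond, and C8-C7 rises to a double bond.

You need a footing for the numbers now. Energies are given in electronic energy at B3LYP-D3(BJ)/def2-SVP in the gas phase, unless something else is named, and a barrier is counted from the minimum at the reactant end of the path. In the same way, the bond orders are of Wiberg's kind, in the IAO basis and the charges are IAO charges.

Turn to Si4 and its two carbon partners, C3 and C8. For these atoms, the calculation finds that at 24% of the stretch of the path in which the bonds change the electronic energy at B3LYP-D3(BJ)/def2-SVP in the gas phase is 35.4 kcal/mol above the minimum at the reactant end of the path, with Si4-C3 at 2.51 Å (bond order 0.11), Si4-C8 at 1.96 Å (0.63).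

Where does the transition state lie? The transition state comes at 52% of the stretch of the path in which the bonds change. And how far have the bond changes come there? Judged by how far the bond changes have come at the transition state, 52% on average (under 40% early, over 60% late), the transition state is central; the per cent of the stretch says where it lies on the way, which is another measure. How high is that saddle point for you to climb? The calculation gives a barrier of 47.2 kcal/mol in electronic energy above the minimum at the reactant end of the path at B3LYP-D3(BJ)/def2-SVP in the gas phase. Right beside that number stands a barrier of 47.0 kcal/mol in electronic energy above the minimum at the reactant end of the path at ωB97M-V/def2-TZVP//B3LYP-D3(BJ)/def2-SVP in the gas phase.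

Now look at Si4-C3 and Si4-C8 again. At 74% of the stretch of the path in which the bonds change the electronic energy at B3LYP-D3(BJ)/def2-SVP in the gas phase is 40.3 kcal/mol above the minimum at the reactant end of the path, with Si4-C3 at 2.00 Å (bond order 0.56), Si4-C8 at 2.47 Å (0.14). At 74% of that stretch the path is not yet at its end: the energy there lies 32.9 kcal/mol above the minimum at the product end of the path. The step as drawn has a reaction energy in electronic energy between the minima at the two ends of the path at B3LYP-D3(BJ)/def2-SVP in the gas phase that comes to 7.4 kcal/mol.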